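How does this tetrazole lose dinitrogen, and what happens to its ring bonds on the way?

Start from the drawing, `CC(=O)OC[c:7]1[n:4][n:5][n:6](-c2ccccc2)[n:3]1>>CC(=O)OC[C:7]#[N+:3][N-:6]c1ccccc1.[N:4]#[N:5]`. The ring has five atoms: C7, N4, N5, N6 and N3. C7 carries a methylene group joined to the oxygen of an acetate ester, and N6 carries the phenyl ring. N3 sits between C7 and N6, while N4 and N5 form the opposite side of the ring.

As drawn, from left to right, this step is a loss of dinitrogen from a 2,5-disubstituted tetrazole to a nitrile imine.

Two ring bonds break, C7-N4 and N6-N5. N4 and N5 leave as dinitrogen. C7, N3 and N6 stay joined as a chain, with the ester-bearing group at its C7 end and the phenyl ring at its N6 end.

The forecaster reasoned that the ring's stabilisation would have to be paid for, and that the dipole left behind would be high in energy. It reasoned that the phenyl ring on N6 would help by delocalizing the negative charge developing there. The forecaster judged the ester-bearing group to be a spectator. The barrier should therefore carry both costs, eased a little by the phenyl ring. The forecaster reasoned that N6-N5 would be the weaker bond. It expected that bond to stretch first, and C7-N4 to follow once N4 and N5 were well bonded to each other. The forecaster judged that the ring would have to be substantially unzipped at the saddle point, and that the transition state should therefore be central. The forecaster expected one transition state and no intermediate, so the path should run in a single stage.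

What does the calculation say along the path? Barriers are counted from the minimum at the reactant end of the path; unless something else is named they are given in electronic energy, in the gas phase, at B3LYP-D3(BJ)/def2-SVP. The bond orders are of Wiberg's kind, in the IAO basis.

Take the two ring bonds, C7-N4 and N6-N5. At 2% of the stretch of the path in which the bonds change the electronic energy at B3LYP-D3(BJ)/def2-SVP in the gas phase is 10.7 kcal/mol above the minimum at the reactant end of the path, with C7-N4 at 1.37 Å (bond order 1.30), N6-N5 at 1.44 Å (1.16).

Do these two bonds change together or one after the other? The blind forecast that N6-N5 would change before C7-N4 along the path holds: along the path C7-N4 lags behind N6-N5. N6-N5 reaches half of its change at 29% of the stretch of the path in which the bonds change, and C7-N4 reaches half of its change at 60% of that stretch.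

And does the path pass through one stage or two? The blind forecast that the path would run in one stage does not hold: the path runs in two stages through a single transition state, with no minimum between them.

Where does the transition state lie? The transition state lies at 65% of the stretch of the path in which the bonds change. The blind forecast that the transition state would be central does not hold: judged by how far the bond changes have come, the transition state is late.

How high is that saddle point? In the calculation it presents a barrier in electronic energy above the minimum at the reactant end of the path at B3LYP-D3(BJ)/def2-SVP in the gas phase that comes to 38.1 kcal/mol. Beside it stands a barrier in electronic energy above the minimum at the reactant end of the path at ωB97M-V/def2-TZVP//B3LYP-D3(BJ)/def2-SVP in the gas phase that comes to 46.0 kcal/mol. The blind forecast of 38.0 kcal/mol for the barrier in electronic energy above the minimum at the reactant end of the path at B3LYP-D3(BJ)/def2-SVP in the gas phase lies 0.1 kcal/mol under the calculated value and counts as a hit.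

Look once more at C7-N4 and N6-N5. At 99% of the stretch of the path in which the bonds change the electronic energy at B3LYP-D3(BJ)/def2-SVP in the gas phase is 26.3 kcal/mol above the minimum at the reactant end of the path, with C7-N4 at 2.41 Å (bond order 0.07), N6-N5 at 2.50 Å (0.07).

The point at 99% of that stretch is not the path's end: its energy stands 11.6 kcal/mol above the minimum at the product end of the path. The calculation gives a reaction energy of 14.7 kcal/mol in electronic energy between the minima at the two ends of the path at B3LYP-D3(BJ)/def2-SVP in the gas phase.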